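Look first at what is drawn. The 4-acetylphenyl member runs as `CS[C:6](=[S:5])[O:1][CH2:9][CH2:3]c1ccc(C(C)=O)cc1>>CS[C:6]([SH:5])=[O:1].CC(=O)c1ccc([CH:3]=[CH2:9])cc1`, and the cyanomethyl member runs as `CS[C:6](=[S:5])[O:1][CH2:9][CH2:3]CC#N>>CS[C:6]([SH:5])=[O:1].N#CC[CH:3]=[CH2:9]`. Both start from the same kind of thiocarbonyl ester: S5 is double-bonded to C6, C6 carries O1 and a methylthio group, O1 is joined to C9, and C9 is joined to C3, which carries H3. In the drawn reaction H3 moves from C3 to S5. H3-S5 forms; H3-C3 breaks and C9-O1 breaks. C3-C9 rises to a double bond, O1-C6 rises to a double bond and C6-S5 drops to a single bond. The reacting atoms form a ring of six atoms at the transition state. The two members differ only in the group on C3, an atom that loses a bond. In one, the 4-acetylphenyl ring sits directly on C3. In the other, a methylene stands between C3 and the cyano group.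

From these structures the forecaster expected the 4-acetylphenyl member to have the lower barrier. It reasoned that the ring would conjugate with the double bond forming at C3. The forecaster argued that the acetyl group should help spread the negative charge building at C3. The forecaster thought the cyano group could act only inductively from one carbon away. The forecaster judged that pull to be much weaker than direct conjugation. The forecaster also put a figure on the gap between the two barriers.

The level here is ωB97M-V/def2-TZVP//B3LYP-D3(BJ)/def2-SVP in the gas phase and the kind of energy electronic energy, save where another is named; a barrier is measured from the reactant at its lowest located minimum. The blind forecast that the 4-acetylphenyl member would have the lower barrier holds: the barrier in electronic energy above the reactant at its lowest located minimum at ωB97M-V/def2-TZVP//B3LYP-D3(BJ)/def2-SVP in the gas phase for the cyanomethyl member, 46.1 kcal/mol, is higher than that for the 4-acetylphenyl member, 43.4 kcal/mol. As to the size of the gap, the blind forecast of 3.0 kcal/mol for the gap by which the 4-acetylphenyl member would lie below the other, both barriers taken in electronic energy above the reactant at its lowest located minimum at ωB97M-V/def2-TZVP//B3LYP-D3(BJ)/def2-SVP in the gas phase, came out 0.3 kcal/mol too large, which counts as a hit.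

Read as the effect of the swap on C3, the barrier in electronic energy above the reactant at its lowest located minimum at ωB97M-V/def2-TZVP//B3LYP-D3(BJ)/def2-SVP in the gas phase of the 4-acetylphenyl member lies 2.7 kcal/mol below that of the cyanomethyl member. The method used for the geometries has its own pair of barriers: the barrier in electronic energy above the reactant at its lowest located minimum at B3LYP-D3(BJ)/def2-SVP in the gas phase for the cyanomethyl member, 41.0 kcal/mol, is higher than that for the 4-acetylphenyl member, 37.5 kcal/mol.

Now the transition states. The bond orders are of Wiberg's kind, in the IAO basis and the charges are IAO charges, at B3LYP-D3(BJ)/def2-SVP. The group sits on C3. The bonds to ask about here are H3-C3 and H3-S5, the two that carry H3. The optimised structures have lengths of 1.76 Å for H3-S5 and 1.28 Å for H3-C3 and 1.99 Å for C9-O1 at the transition state of the 4-acetylphenyl member, and lengths of 1.76 Å for H3-S5 and 1.26 Å for H3-C3 and 2.05 Å for C9-O1 at the transition state of the cyanomethyl member. The two members are about the same in the H3-S5 distance, the H3-C3 distance, the charge on H3, the charge on C3, the charge on C9 and the charge on O1, all at the transition state.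

The next bond to ask about is C9-O1, on the carbon next to C3. C9-O1 at the transition state of the cyanomethyl member, 2.05 Å, is longer than that bond at the transition state of the 4-acetylphenyl member, 1.99 Å. Within each member, C9-O1 can be set beside H3-C3: C9-O1 is further along than H3-C3 at the transition state of the 4-acetylphenyl member, and C9-O1 is further along than H3-C3 at the transition state of the cyanomethyl member. The cyanomethyl member also has a ranking against the forming bond: at the transition state of the cyanomethyl member, C9-O1 is further along than H3-S5. For the position along the path, the transition state is central in both members.

The atom that takes up H3 appears as S5 with a charge of -0.16 e at the transition state of the 4-acetylphenyl member, and as S5 with a charge of -0.18 e at the transition state of the cyanomethyl member. As to where the step ends, the reaction energy in electronic energy between the separate, relaxed molecules of the two sides at ωB97M-V/def2-TZVP//B3LYP-D3(BJ)/def2-SVP in the gas phase for the 4-acetylphenyl member, 11.1 kcal/mol, is lower than that for the cyanomethyl member, 12.6 kcal/mol.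

How does the C9-O1 distance at the transition state go with the barrier in this pair?

In this pair the lower barrier in electronic energy above the reactant at its lowest located minimum at ωB97M-V/def2-TZVP//B3LYP-D3(BJ)/def2-SVP in the gas phase goes with the shorter C9-O1 distance at the transition state.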